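`Br[c:4]1[cH:1][cH:9]o[cH:3]1.C/[CH:5]=[CH:2]/[N+](=O)[O-]`

Both reactions start from `Br[c:4]1[cH:1][cH:9]o[cH:3]1`, with bromine on C4, next to C3. The ring carbons C3 and C9 flank the oxygen, and these two carbons take up the alkene. The alkene carries a methyl group on C5 and, on C2, the group that varies: nitro in `C/[CH:5]=[CH:2]/[N+](=O)[O-]`, formyl in `C/[CH:5]=[CH:2]/C=O`. Two bonds form, C9-C5 and C3-C2. The change sits directly on an atom that gains a bond, while the bromine and the methyl group stay put in both reactions. At the transition state the reacting atoms form a ring of six atoms, endo in both members.

The forecaster reasoned that the furan would be a reluctant partner and that the outcome would depend on how strongly the alkene would pull electron density. The forecaster judged that the nitro group would pull harder than a single carbonyl and would give the alkene a lower empty orbital. The forecaster reasoned that this would suit the furan better. The forecaster expected the nitro member to have the lower barrier, and it judged how wide the gap would be.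

What follows is electronic energy at ωB97M-V/def2-TZVP on geometries from B3LYP-D3(BJ)/def2-SVP in the gas phase wherever nothing else is named, with each barrier counted from the separated molecules. The blind forecast that the nitro member would have the lower barrier holds: the barrier in electronic energy above the separated molecules at ωB97M-V/def2-TZVP//B3LYP-D3(BJ)/def2-SVP in the gas phase for the nitro member, 18.4 kcal/mol, is lower than that for the formyl member, 20.5 kcal/mol. Read from one member to the other, the barrier in electronic energy above the separated molecules at ωB97M-V/def2-TZVP//B3LYP-D3(BJ)/def2-SVP in the gas phase of the formyl member lies 2.1 kcal/mol above that of the nitro member. As for the size of that gap, the blind forecast of 3.0 kcal/mol for the gap by which the nitro member would lie below the other, both barriers taken in electronic energy above the separated molecules at ωB97M-V/def2-TZVP//B3LYP-D3(BJ)/def2-SVP in the gas phase, came out 0.9 kcal/mol too large, which counts as a hit.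

Now to the transition states themselves. The charges are IAO charges and the bond orders are of Wiberg's kind, in the IAO basis, at B3LYP-D3(BJ)/def2-SVP. The varied group sits on C2. The next bond to ask about is the one that closes at that carbon. In the calculation, C3-C2 at the transition state of the nitro member, 2.31 Å, is shorter than that bond at the transition state of the formyl member, 2.53 Å. At the methyl end of the alkene the bond to look at is C9-C5, and there C9-C5 at the transition state of the nitro member, 1.96 Å, is longer than that bond at the transition state of the formyl member, 1.87 Å. Inside the nitro member, C3-C2 at the transition state of the nitro member, 2.31 Å, is longer than C9-C5, 1.96 Å. Inside the formyl member, C9-C5 at the transition state of the formyl member, 1.87 Å, is shorter than C3-C2, 2.53 Å, and at the transition state of the formyl member, C3-C2 is less advanced than C9-C5.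

Next, the atom that bears the group: the charge on C2 at the transition state of the nitro member, -0.15 e, is more positive than that at the transition state of the formyl member, -0.24 e. At the two furan carbons that take up the new bonds, the two members are about the same in the charge on C9 and the charge on C3, all at the transition state. On the position along the path, the transition state is central in both members. For the finished adducts, the reaction energy in electronic energy between the separate, relaxed molecules of the two sides at ωB97M-V/def2-TZVP//B3LYP-D3(BJ)/def2-SVP in the gas phase for the nitro member, -15.6 kcal/mol, is lower than that for the formyl member, -12.1 kcal/mol.

Does the barrier go along with the C3-C2 distance at the transition state?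

In this pair the lower barrier in electronic energy above the separated molecules at ωB97M-V/def2-TZVP//B3LYP-D3(BJ)/def2-SVP in the gas phase goes with the shorter C3-C2 distance at the transition state.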